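`C1CCC([C:4]([CH2:3][O:8][CH:6]=[CH2:1])=[CH2:2])C1>>C1CCC([C:4](=[CH2:3])[CH2:2][CH2:1][CH:6]=[O:8])C1`

`OC[C:4]([CH2:3][O:8][CH:6]=[CH2:1])=[CH2:2]>>OC[C:4](=[CH2:3])[CH2:2][CH2:1][CH:6]=[O:8]`

The pair shown is made of two reactions of a single class: from left to right as drawn, a Claisen-type [3,3]-sigmatropic rearrangement of an allyl vinyl or allyl aryl ether, sulfide or amine each time.

One change between the two structures: the group on C4 is a cyclopentyl ring in the cyclopentyl member and a hydroxymethyl group in the hydroxymethyl member. Left-hand side, for each member: an ether. O8 carries a vinyl unit on one side, with C6 double-bonded to C1. On its other side O8 carries C3, a methylene joined to C4, and C4 has a double bond to the terminal methylene C2. Right-hand side, for each member: an aldehyde, with O8 as the carbonyl oxygen on C6. An open chain runs C6, C1, C2, C4, and C3 is now a terminal methylene on C4.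

Bonds, the same in both reactions: C1-C2 forms and O8-C3 breaks. C6-O8 rises to a double bond, and so does C3-C4. C1-C6 drops to a single bond, and so does C4-C2.

Where the changed group sits, on each side: directly on C4, joined through a ring carbon in the cyclopentyl member and through the methylene carbon in the hydroxymethyl member. C4 is itself an atom whose bonds change. C2 and C3, the atoms of the new and the lost bond, are its neighbours.

What is compared throughout is the electronic reaction energy in the gas phase; which member has the lower, that is the more negative, reaction energy is said only for differences above 1.0 kcal/mol; a reaction energy is, for both members, the difference between the reactant and the product, each at its lowest located minimum, left-hand side subtracted from right-hand side; reactants and products keep the structures optimised at B3LYP-D3(BJ)/def2-SVP, at whichever level their energy is computed. At M06-2X/def2-TZVP, -14.2 kcal/mol is computed as the reaction energy of the cyclopentyl member, -16.8 kcal/mol as that of the hydroxymethyl member, so that the hydroxymethyl member lies 2.6 kcal/mol lower. At ωB97M-V/def2-TZVP the cyclopentyl member shows a reaction energy of -16.5 kcal/mol, the hydroxymethyl member one of -19.1 kcal/mol: a difference of 2.6 kcal/mol, and the hydroxymethyl member lies lower. Run the hydroxymethyl member's reaction forwards and the cyclopentyl member's backwards, on paper: the energy of that exchange is the hydroxymethyl member's reaction energy less the cyclopentyl member's. On going from M06-2X/def2-TZVP to ωB97M-V/def2-TZVP the reaction energy of the cyclopentyl member shifts by -2.3 kcal/mol, the one of the hydroxymethyl member by -2.3 kcal/mol: the difference stays at -2.6 kcal/mol, the same to the tenth. For this class the count runs over 1,459 pairs, which draw on 1,490 reactions: one reaction energy shifts by 2.6 kcal/mol and a pair's difference by 0.3 kcal/mol (median sizes); in eight pairs out of ten the difference changes by 0.5 kcal/mol at most; for the 1,037 pairs that can be ranked at M06-2X/def2-TZVP, the ranking at ωB97M-V/def2-TZVP is the same in 982, reversed in none and too close to call in 55; this pair was itself counted. If the pair is a new one of this class, no correction is applied: the difference at M06-2X/def2-TZVP is taken over at ωB97M-V/def2-TZVP, and eight times out of ten that misses by 0.5 kcal/mol or less; the ranking is kept in 982 of 1,037 ranked pairs; one reaction energy alone shifts by 2.6 kcal/mol in the median, at least double the 0.3 kcal/mol of a difference; the 0.5 kcal/mol reflects how the differences scatter, not how accurate either level is. The rule holds exactly here: the difference is the same to the tenth at both settings; at M06-2X/def2-TZVP as at ωB97M-V/def2-TZVP, the lower reaction energy belongs to the hydroxymethyl member.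

How often such an estimate holds was counted on some computed cases of the class; for further cases it may hold less often.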